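A methyl group and a fluorine atom mark the two molecules in `C[CH:6]=[C:7]=O.O=[C:9]=[CH:4]F>>C[C@H:6]1[C:7](=O)[C@H:4](F)[C:9]1=O`. The step drawn here, read from left to right, is a [2+2] cycloaddition of two ketenes to a cyclobutane-1,3-dione. The molecule on the left, `C[CH:6]=[C:7]=O`, is a ketene: C7 stands between C6 and an oxygen atom, with a double bond to each, and carries no substituent. C6 bears one hydrogen and the methyl group. The molecule on the right, `O=[C:9]=[CH:4]F`, is a ketene too: C9 is double-bonded to its oxygen atom and to C4, and C4 bears one hydrogen and the fluorine atom. The methyl carbon carries no label, and the carbon-fluorine bond stays intact as drawn. Four carbon atoms react, two from each molecule. The substituted carbon of each ketene bonds to the central carbon of the other. C6-C9 forms between the methyl-bearing carbon and the central carbon of the fluorine-bearing ketene. C7-C4 forms between the central carbon of the methyl-bearing ketene and the fluorine-bearing carbon. Two bonds form and none breaks. C6-C7 drops to a single bond, and C4-C9 drops to a single bond. The product, `C[C@H:6]1[C:7](=O)[C@H:4](F)[C:9]1=O`, has a new four-membered ring of carbon atoms, in which the carbonyl carbons C7 and C9 alternate with C6, which now bears the methyl group and one hydrogen, and C4, which now bears the fluorine atom and one hydrogen. C6 and C4 are drawn as stereocentres, each with a defined configuration. In this class two molecules meet at the saddle point; level, geometries and harmonic frequencies: B3LYP-D3(BJ)/def2-SVP, gas phase; both barriers count from the separated molecules. Added here is the change in zero-point energy, the energy that a molecule's vibrations keep even at absolute zero. A correction of +1.7 kcal/mol leads from 4.3 kcal/mol in electronic energy to 6.0 kcal/mol with zero-point energy. 99 reactions counted for the class: a median correction of +1.2 kcal/mol, four in five between +0.7 kcal/mol and +1.7 kcal/mol. Among these reactions a correction of +1.2 kcal/mol brought the electronic barrier to the one with zero-point energy, within a margin of 0.5 kcal/mol, in at least four cases in five. Here: 5.5 kcal/mol by the sum, 6.0 kcal/mol by the calculation: 0.5 kcal/mol apart, inside the margin.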